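How far does the barrier of this step shift from one calculation to another, and what do I allow for on the next step of its kind?

Let us begin with what sits on and beside the reacting atoms in the reaction as drawn: `ClC=[C:1]=[O:5].O=[C:8]=[CH:6]C(F)(F)F>>O=[C:8]1[O:5]/[C:1](=C/Cl)[C@H:6]1C(F)(F)F`. The step drawn here, read from left to right, is a [2+2] cycloaddition of two ketenes to a 4-alkylidene beta-lactone (the diketene type).

The left-hand molecule is chloroketene. Its inner carbon, C1, carries a double bond to O5 and a double bond to an unlabelled carbon, and that unlabelled carbon bears the chlorine and a hydrogen. C1 itself has no substituent beyond these two neighbours. The right-hand molecule is a ketene as well, with the trifluoromethyl group on its end carbon. Here C8 is the inner carbon, with a double bond to an unlabelled oxygen and a double bond to C6. C6 bears one hydrogen and the trifluoromethyl group.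

Four bonds change. The new C6-C1 bond joins the end carbon with the trifluoromethyl group to the inner carbon of chloroketene. The new C8-O5 bond joins the inner carbon of the other ketene to the oxygen of chloroketene. C6-C8 drops to a single bond, and C1-O5 drops to a single bond.

The product holds one new four-membered ring, made of three carbons and one oxygen. In it, C8 keeps its unlabelled oxygen as a carbonyl group, C1 keeps its double bond to the chlorine-bearing carbon outside the ring, and C6 is a stereocentre with its hydrogen and trifluoromethyl group.

The geometries come from B3LYP-D3(BJ)/def2-SVP; the barriers, electronic energies in the gas phase, count from the separated molecules. Between B3LYP-D3(BJ)/def2-SVP and B3LYP-D3(BJ)/def2-TZVP this step's barrier moves by +3.2 kcal/mol: from 20.7 kcal/mol to 23.9 kcal/mol. In its class, 266 steps computed alike, the same change comes to +2.5 kcal/mol in the median and to between +1.2 kcal/mol and +3.4 kcal/mol in eight of ten: this step lies inside that span. For a next step of this class computed alike: add the class's median to the barrier at B3LYP-D3(BJ)/def2-SVP and allow for 1.3 kcal/mol: so near the sum came to the barrier at B3LYP-D3(BJ)/def2-TZVP in eight of ten or more of these steps. This step's own sum, 23.2 kcal/mol, misses its barrier at B3LYP-D3(BJ)/def2-TZVP by 0.7 kcal/mol: within the allowance.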